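Start with the two molecules as drawn. In `C[CH:4]=[N+:1]=[N-:2]` the carbon C4 carries a methyl group and one hydrogen. It is joined to the central nitrogen N1, which bears the formal positive charge, and the terminal nitrogen N2 bears the formal negative charge. The three atoms C4, N1 and N2 make a chain with C4 and N2 at its ends. In `C/[CH:5]=[CH:6]/[N+](=O)[O-]` the double bond joins C5 and C6. C5 carries a methyl group, C6 carries the nitro group, and each of the two also has one hydrogen.

The reaction as drawn is `C[CH:4]=[N+:1]=[N-:2].C/[CH:5]=[CH:6]/[N+](=O)[O-]>>C[C@H:4]1[N:1]=[N:2][C@H:5](C)[CH:6]1[N+](=O)[O-]`. Two new bonds are drawn. C4-C6 forms, joining the carbon of the chain to the carbon with the nitro group, and N2-C5 forms, joining the terminal nitrogen to the carbon with the methyl group. C4-N1 drops to a single bond, and C6-C5 drops to a single bond. The product is a five-membered ring. In it, N1 and N2 are joined by a double bond, the methyl groups stand on C4 and C5, and the nitro group stands on C6. The drawing gives C4 and C5 a defined configuration.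

As drawn, from left to right, this step is a 1,3-dipolar cycloaddition of a diazo compound to an alkene.

The bonds to watch along the path are C4-C6 and N2-C5, and two conventions apply to them. Here, what follows is electronic energy at B3LYP-D3(BJ)/def2-SVP in the gas phase, with each barrier counted from the complex of the two partners, wherever nothing else is named. Likewise, by bond order is meant the Wiberg bond order in the IAO basis, by charge the IAO charge.

How far apart do C4 and C6 stand, and N2 and C5, within the stretch in which these atoms meet? At 25% of the stretch of the path in which the bonds change, the electronic energy at B3LYP-D3(BJ)/def2-SVP in the gas phase is 10.2 kcal/mol above the complex of the two partners, with C4-C6 at 2.51 Å (bond order 0.13), N2-C5 at 2.31 Å (0.19).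

Where does the transition state lie? The transition state lies at 44% of the stretch of the path in which the bonds change. The path has a single stage.

How high is this saddle point? The calculation finds a 13.3 kcal/mol barrier in electronic energy above the complex of the two partners at B3LYP-D3(BJ)/def2-SVP in the gas phase. Beside it stands a 14.7 kcal/mol barrier in electronic energy above the complex of the two partners at ωB97M-V/def2-TZVP//B3LYP-D3(BJ)/def2-SVP in the gas phase.

How far have the forming bonds come at the transition state, judged by bond order? The two forming bonds have made 34% of their change in bond order at the transition state, on average: by that measure (under 40% early, over 60% late) it is early; where it lies on the way, in per cent of the stretch, is another measure.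

Then, towards the close of the stretch, what separates C4 from C6, and N2 from C5? At 99% of the stretch of the path in which the bonds change, the electronic energy at B3LYP-D3(BJ)/def2-SVP in the gas phase is 20.9 kcal/mol below the complex of the two partners, with C4-C6 at 1.65 Å (bond order 0.90), N2-C5 at 1.57 Å (0.92).

From the point at 99% of that stretch the energy has 5.2 kcal/mol yet to fall to the minimum at the product end of the path. For the step as a whole, the calculation gives a -26.1 kcal/mol reaction energy in electronic energy between the minima at the two ends of the path at B3LYP-D3(BJ)/def2-SVP in the gas phase. B3LYP-D3(BJ)/def2-SVP puts this step's reaction energy too high: on the same geometries ωB97M-V/def2-TZVP gives -34.9 kcal/mol.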